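`C/[CH:3]=[N+:1](/C)[O-:2].c1ccc(N=[C:5]=[S:9])cc1`

How far does the barrier of this step differ from one level of theory to the next?

Let us begin with the bonds. The two to make are C3-C5 and O2-S9, in this reaction: `C/[CH:3]=[N+:1](/C)[O-:2].c1ccc(N=[C:5]=[S:9])cc1>>C[C@@H:3]1[N:1](C)[O:2][S:9]/[C:5]1=N/c1ccccc1`. Nothing drawn breaks outright. C3-N1 drops to a single bond, and C5-S9 drops to a single bond. The carbon C3 carries a methyl group and a hydrogen, and the nitrogen N1 keeps its own methyl group. The product is a five-membered ring of two carbons, one nitrogen, one oxygen and one sulfur, and a nitrogen bearing the phenyl group stays double-bonded to the ring carbon outside the ring.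

As drawn, from left to right, this step is a 1,3-dipolar cycloaddition of a nitrone to an isothiocyanate. This way round at the carbon-sulfur double bond is one of several ways in which these two partners could add: at either double bond of the isothiocyanate group, and either way round at each; calculation alone does not settle which way such partners take in an experiment.

Now the calculation itself. The saddle point and the minima on both sides were optimised at B3LYP-D3(BJ)/def2-SVP, and every other level in this account is a single point on those geometries. That leaves three questions. What does each other level do to the barrier, set against the geometry's own level? How high is the barrier at each one? And what is the reaction energy at each one?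

The setting, unless another is named: electronic energy, B3LYP-D3(BJ)/def2-SVP, the gas phase, with a barrier measured from the separated molecules.

Start with a change of basis set alone: set against B3LYP-D3(BJ)/def2-SVP, B3LYP-D3(BJ)/def2-TZVP//B3LYP-D3(BJ)/def2-SVP raises the barrier, counted from the separated molecules, by 5.6 kcal/mol; both barriers are in electronic energy in the gas phase. Next, a new functional and a new basis set arrive in one move: set against B3LYP-D3(BJ)/def2-SVP, M06-2X/6-311+G(d,p)//B3LYP-D3(BJ)/def2-SVP raises the barrier, counted from the separated molecules, by 6.6 kcal/mol; both barriers are in electronic energy in the gas phase. Keep that functional and change its basis set: set against B3LYP-D3(BJ)/def2-SVP, M06-2X/def2-TZVP//B3LYP-D3(BJ)/def2-SVP raises the barrier, counted from the separated molecules, by 9.7 kcal/mol; both barriers are in electronic energy in the gas phase. The last level brings a third functional: set against B3LYP-D3(BJ)/def2-SVP, ωB97X-D/6-311+G(d,p)//B3LYP-D3(BJ)/def2-SVP raises the barrier, counted from the separated molecules, by 6.3 kcal/mol; both barriers are in electronic energy in the gas phase.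

So what are the barriers themselves, level by level? Keeping the structures of the saddle point and of the minima on both sides as B3LYP-D3(BJ)/def2-SVP gave them, the barrier in electronic energy above the separated molecules in the gas phase is 16.3 kcal/mol at B3LYP-D3(BJ)/def2-SVP, 21.9 kcal/mol at B3LYP-D3(BJ)/def2-TZVP, 22.9 kcal/mol at M06-2X/6-311+G(d,p), 26.0 kcal/mol at M06-2X/def2-TZVP and 22.6 kcal/mol at ωB97X-D/6-311+G(d,p).

Now the reaction energies, in the same order, with the geometry's own level at the head. The calculation assigns the step a 5.3 kcal/mol reaction energy at B3LYP-D3(BJ)/def2-SVP in the gas phase, in electronic energy, between the separate, relaxed molecules of the two sides. With the change of basis set, the step carries a 7.4 kcal/mol reaction energy at B3LYP-D3(BJ)/def2-TZVP//B3LYP-D3(BJ)/def2-SVP in the gas phase, in electronic energy, between the separate, relaxed molecules of the two sides. The next two levels give a 2.4 kcal/mol reaction energy at M06-2X/6-311+G(d,p)//B3LYP-D3(BJ)/def2-SVP in the gas phase, in electronic energy, between the separate, relaxed molecules of the two sides and a 2.3 kcal/mol reaction energy at M06-2X/def2-TZVP//B3LYP-D3(BJ)/def2-SVP in the gas phase, in electronic energy, between the separate, relaxed molecules of the two sides. The third functional closes the series with a 4.7 kcal/mol reaction energy at ωB97X-D/6-311+G(d,p)//B3LYP-D3(BJ)/def2-SVP in the gas phase, in electronic energy, between the separate, relaxed molecules of the two sides. Outside that comparison, for steps of this kind ωB97M-V/def2-TZVP puts the reaction energy about 3 kcal/mol lower than M06-2X/def2-TZVP does, which would make it about -1 kcal/mol for this step. In electronic energy the step then lies too near zero to be called uphill or downhill. ωB97M-V/def2-TZVP also gives this step a barrier of 23.6 kcal/mol.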